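The forecaster thought first of the four atoms that have to come together. Here is what the drawing shows. The reactant is `C=[C:5](C)/[N:3]=[N:8]\[N:6](C)C`, a chain in which C5 is bonded to N3, N3 to N8 and N8 to N6, with two methyl groups on N6 and a methyl group and a methylene end on C5. The products are `C=[C:5](C)[N:6](C)C` and `[N:3]#[N:8]`. Between the two drawings C5-N3 breaks, N6-N8 breaks, and N6-C5 forms, so the amine nitrogen changes its partner and the two middle nitrogens are set loose as a molecule of their own. At the saddle point the reacting atoms form a ring of four atoms.

The forecaster reasoned that a four-membered arrangement of this kind would give poor orbital overlap for a shift of N6 to C5, and that this should make the step costly. Against that, it reasoned that the making of dinitrogen would pull hard on the product side, and that the lone pair on N6 could help by attacking C5 as a nucleophile. The forecaster judged that the methyl group and the methylene end would add only some support for positive character growing at C5. Weighing these, the forecaster expected a barrier above that of ordinary pericyclic steps and below that of a homolytic fragmentation. On the geometry, the forecaster argued that the cleavage of C5-N3 should be advanced at the saddle point, since this cleavage was thought to be what lets the driving force be felt. The forecaster expected the distance N6-C5 to be the longer of the two, since it thought that the new bond would be less developed than the breaking one. From one bond partly broken, one bond partly made and a strong pull from the products, the forecaster concluded that the transition state should be central.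

The RGD1 data set gives the saddle point and the energies: electronic energies at B3LYP-D3/TZVP in the gas phase, each side as the set optimised it, each molecule on its own. Ours, on the set's geometries, are the bond orders (Wiberg, IAO basis) and the IAO charges, at B3LYP-D3(BJ)/def2-SVP. The set assigned the saddle point to this reaction with a trained classifier, and it reports no path followed from it at a DFT level.

I look at the ring before anything else, and at the new bond in particular. The optimised saddle point has N6-C5 at 2.17 Å at the transition state. On this distance, the forecast of 2.15 Å for N6-C5 is 0.02 Å shorter than the calculated value and counts as a hit. The bond between the vinyl carbon and the azo nitrogen comes next, and the calculation finds C5-N3 at 1.84 Å. For that bond, the forecast of 1.95 Å for C5-N3 is 0.11 Å longer than the calculated value and counts as a hit. One side of the ring remains, and the same structure shows N6-N8 at 1.97 Å.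

Lengths tell a bench chemist only so much, and the bond orders say how much bonding is there. The two breaking bonds can be set side by side: the bond order of C5-N3 at the transition state, 0.52, and that of N6-N8, 0.48, are about the same. The new bond comes with an N6-C5 bond order of 0.44 at the transition state, and the nitrogen pair with an N8-N3 bond order of 2.44. Expressed as shares of each bond's change, N6-C5 stands at 38% of its change in bond order, C5-N3 stands at 52% of its change in bond order, and N6-N8 stands at 59% of its change in bond order. For the two bonds at the amine nitrogen, N6-N8 is further along than N6-C5 at the transition state. Over the ring as a whole, the three forming and breaking bonds have made 50% of their change in bond order on average at the transition state, and the evenness of the changes is expressed by a synchronicity of 0.88 at the transition state. The blind forecast that the transition state would be central holds: this is a central transition state.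

Now the energies. The products come out with a reaction energy of -64.0 kcal/mol. The way back, putting dinitrogen into the enamine again, faces a 109.0 kcal/mol reverse barrier above the separate products. In the forward direction the computed result is a barrier above the reactant that comes to 45.0 kcal/mol. As to that height, the blind forecast of 38.0 kcal/mol for the barrier lies 7.0 kcal/mol under the calculated value.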